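The reactant `C[c:2]1[n:3][nH:6][n:5][cH:8]1` is a five-membered ring of two carbons and three nitrogens. C2 carries a methyl group, C8 carries a hydrogen, and the ring hydrogen stands on N6, the middle one of the three nitrogens, flanked by N3 and N5. The products are `C[C:2]#[N:3]` and `[N+:5](#[CH:8])[NH-:6]`. Two ring bonds must go: C2-C8 breaks and N3-N6 breaks. What remains of the ring is divided between the two fragments. C2 and N3 leave with the methyl group as the cyano group of the first product, while C8, N5 and N6 stay joined in the second, which is drawn with a positive formal charge on N5 and a negative one on N6. All five ring atoms take part, so the reacting atoms at the transition state form a ring of five.

From the structures alone, the forecaster reasoned that the cost would lie in taking apart a stabilised ring and in making a fragment that should be much poorer in energy than the closed ring. It reasoned that the reverse addition should need only a small climb, so that the forward barrier would be the energy of reaction plus that small climb. A very high barrier was therefore expected. The forecaster argued that so costly a step should have a transition state close to the products. On the two cleavages, the forecaster held that N3-N6 should be the weaker bond and that C2-C8 should resist lengthening more strongly. It therefore expected the nitrogen-nitrogen bond to change before the carbon-carbon bond. The forecaster thought that no intermediate would appear and that the whole change would be one continuous event.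

Two conventions are needed for following the path. In the discussion below, by bond order is meant the Wiberg bond order in the IAO basis. As to energies, what follows is electronic energy at B3LYP-D3(BJ)/def2-SVP in the gas phase wherever nothing else is named, with each barrier counted from the minimum at the reactant end of the path.

The place to look near the reactant end is the pair of breaking bonds: 24% into the stretch of the path in which the bonds change, the electronic energy at B3LYP-D3(BJ)/def2-SVP in the gas phase stands at 36.0 kcal/mol above the minimum at the reactant end of the path; C2-C8 is 1.48 Å long (bond order 1.10), N3-N6 is 1.77 Å long (0.89). The next question is where the top of the profile lies. The calculation gives a 79.6 kcal/mol barrier in electronic energy above the minimum at the reactant end of the path at B3LYP-D3(BJ)/def2-SVP in the gas phase, and beside it an 84.8 kcal/mol barrier in electronic energy above the minimum at the reactant end of the path at ωB97M-V/def2-TZVP//B3LYP-D3(BJ)/def2-SVP in the gas phase. On the height, the blind forecast of 80.0 kcal/mol for the barrier in electronic energy above the minimum at the reactant end of the path at B3LYP-D3(BJ)/def2-SVP in the gas phase came out 0.4 kcal/mol too high, which counts as a hit. On the location of the saddle point, the blind forecast that the transition state would be late holds: judged by how far the bond changes have come, the transition state is late.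

Beyond the top, what remains to inspect is the separation of the two fragments at the product end: 99% into the stretch of the path in which the bonds change, the electronic energy at B3LYP-D3(BJ)/def2-SVP in the gas phase stands at 72.9 kcal/mol above the minimum at the reactant end of the path; C2-C8 is 2.45 Å long (bond order 0.10), N3-N6 is 2.52 Å long (0.07). On the form of the profile, the blind forecast that the path would run in one stage holds: the path has a single stage. On the sequence of the two cleavages, the forecast that N3-N6 would change before C2-C8 along the path has the numbers leaning in its favour: the lengths and bond orders near the reactant end put N3-N6 ahead, though the lead is not large enough on every measure for a firm call.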